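The forecaster could see the structures, the bonds that change, the level and the medium of the calculation. It could see no number of any kind: no energy, no length and no bond order.

The step as drawn is `Fc1ccc([NH2+:4][BH3-:3])cc1.C[N:2]=[CH2:9]>>Fc1ccc([NH:4][BH2:3])cc1.C[NH:2][CH3:9]`.

The step drawn here, read from left to right, is a transfer of two hydrogens from an amine borane to an imine.

Of the two molecules, partner A is `[BH3-:3][NH2+:4]c1ccc(F)cc1`, which bears B3, N4, H3 and H4, and partner B is `[CH2:9]=[N:2]C`, which bears N2 and C9.

In partner A, B3 carries H3 and two further hydrogens, and N4 carries H4, one further hydrogen and a benzene ring. That ring bears a fluorine para to N4. The drawing puts a formal plus charge on N4 and a formal minus charge on B3. In partner B, N2 is double-bonded to C9 and carries a methyl group, and C9 is a methylene end. The bonds H4-N4 and B3-H3 must break, and H4-N2 and H3-C9 must form.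

What would somebody with only these drawings expect of the barrier? The forecaster reasoned that the partners were matched in polarity, with a hydridic boron end and a protic nitrogen end facing an electrophilic carbon and a basic nitrogen. It reasoned that the fluorinated ring should make H4 more acidic and ease its transfer, while it should slightly weaken the hydride-donating power of the boron end. It also reasoned that C9 should be easy to reach for the hydride. From these points the forecaster guessed a figure for the barrier above the complex of the two partners.

What shape would the saddle point be expected to take? The forecaster reasoned that the transfer of H3 should run in front, because the bond to boron would already be long and weak and C9 would be open to accept it. It expected H3 to stand between B3 and C9, and it guessed a length for H3-C9 to go with that. The forecaster thought that the transfer of H4 should trail, because N2 would turn strongly basic only once C9 had taken the hydride. It guessed a length for H4-N4 on those grounds. The forecaster concluded that the transition state should be central overall.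

How high is the climb? For the energies that follow, unless something else is named, barriers are counted from the complex of the two partners and given in electronic energy, in the gas phase, at ωB97M-V/def2-TZVP//B3LYP-D3(BJ)/def2-SVP. The calculation arrives at a barrier that comes to 21.0 kcal/mol in electronic energy above the complex of the two partners at ωB97M-V/def2-TZVP//B3LYP-D3(BJ)/def2-SVP in the gas phase. The blind forecast of 19.0 kcal/mol for the barrier in electronic energy above the complex of the two partners at ωB97M-V/def2-TZVP//B3LYP-D3(BJ)/def2-SVP in the gas phase lies 2.0 kcal/mol under the calculated value and counts as a hit.

What does the saddle point look like at the carbon? The product end of the path has H3-C9 measuring 1.11 Å at the product end of the path, and the transition state has H3-C9 measuring 2.05 Å at the transition state. The forecast of 1.45 Å for H3-C9 is 0.60 Å shorter than the calculated value.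

And around H4? The path opens with H4-N4 measuring 1.05 Å at the reactant end of the path and reaches H4-N4 measuring 1.48 Å at the transition state. The forecast of 1.15 Å for H4-N4 is 0.33 Å shorter than the calculated value. Toward N2, the optimised structure has H4-N2 measuring 1.16 Å, and the path ends with H4-N2 measuring 1.02 Å at the product end of the path. At boron, the path has B3-H3 measuring 1.23 Å at the reactant end of the path and then B3-H3 measuring 1.28 Å at the transition state.

What does it cost to bring the partners into this shape? The electronic distortion energy of partner B at B3LYP-D3(BJ)/def2-SVP in the gas phase, 2.8 kcal/mol, is smaller than that of partner A, 46.9 kcal/mol. Against these costs stands an electronic interaction energy of -48.4 kcal/mol between the two distorted partners at the transition state at B3LYP-D3(BJ)/def2-SVP in the gas phase. On the orbital side, the gap from the HOMO of partner A to the LUMO of partner B at B3LYP-D3(BJ)/def2-SVP, 6.8 eV, is larger than the gap from the HOMO of partner B to the LUMO of partner A at B3LYP-D3(BJ)/def2-SVP, 5.7 eV. The step as a whole carries a reaction energy that comes to -26.6 kcal/mol in electronic energy between the minima at the two ends of the path at ωB97M-V/def2-TZVP//B3LYP-D3(BJ)/def2-SVP in the gas phase.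

What remains is the position of the transition state on the path. The charges are IAO charges and the bond orders are of Wiberg's kind, in the IAO basis, at B3LYP-D3(BJ)/def2-SVP. Between the heavy atoms the saddle point has a C9-N2 bond order of 1.68 at the transition state and a B3-N4 bond order of 0.89. Around H4, H4-N4 has covered 63% of the way to its product bond order, and H4-N2 has covered 60% of the way to its product bond order. Around H3, B3-H3 has covered 16% of the way to its product bond order, and H3-C9 has covered 12% of the way to its product bond order. The blind forecast that the transfer of H3 would run in front does not hold: it trails the transfer of H4. The four forming and breaking bonds have made 38% of their change in bond order on average. The blind forecast that the transition state would be central does not hold: this is an early transition state.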